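Let us begin at the reactant end of the path, before any bond has started to change. The whole step, with its labelled atoms, is `c1cncc([C@@H:6]([CH:9]=[CH2:2])[O:4][C:8]#[N:7])c1>>c1cncc(/[CH:6]=[CH:9]/[CH2:2][N:7]=[C:8]=[O:4])c1`. As drawn, from left to right, this step is a [3,3]-sigmatropic rearrangement of an allylic cyanate or thiocyanate to an isocyanate or isothiocyanate.

What do you have in front of you on the left? The molecule `[CH2:2]=[CH:9][C@@H:6]([O:4][C:8]#[N:7])c1cccnc1` is an allylic cyanate. Take C6 as your starting point: it carries one hydrogen, the oxygen O4, the vinyl carbon C9 and a pyridine ring. That drawn ring has six atoms, and one ring carbon stands between the ring nitrogen and the position that carries C6. With four different groups on it, C6 is a stereocentre as drawn. Next to it, C9 bears one hydrogen, and C2 is a methylene end with two hydrogens and no other group. On the other side of C6, the oxygen O4 links it to C8, and C8 is joined to N7 by a triple bond. So a cyano group stands on O4, and its nitrogen N7 carries nothing further.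

Now look at the right: `[O:4]=[C:8]=[N:7][CH2:2]/[CH:9]=[CH:6]/c1cccnc1` is an isocyanate. Which bonds have to change to get there? One new bond forms, N7-C2, between the nitrogen of the cyano group and the methylene end of the vinyl group. One bond breaks, O4-C6, the link between the oxygen and the carbon that bears the pyridine ring. What about the bonds in between? C8-O4 rises to a double bond, and N7-C8 drops to a double bond. C6-C9 rises to a double bond, and C9-C2 drops to a single bond.

Where does that leave each atom? C6 still holds its hydrogen and its pyridine ring, but it is now a carbon of a double bond, drawn trans, and the stereocentre is gone. C2 is still a methylene group, and it now carries N7. C8 stands between N7 and O4, with a double bond to each.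

Count the atoms that take part: C6, C9, C2, N7, C8 and O4. At the saddle point these reacting atoms form a ring of six atoms. How far along the path does that saddle point lie?

At B3LYP-D3(BJ)/def2-SVP in the gas phase: electronic energies, counted from the minimum at the reactant end of the path; a bond's progress is the share made of its change in Wiberg bond order between the path's two ends. 9.4 kcal/mol up to the saddle point, -35.1 kcal/mol from end to end of the path. The saddle point in numbers: N7-C2 2.66 Å (bond order 0.11) and O4-C6 1.99 Å (bond order 0.36). At the saddle point the two forming and breaking bonds have come 34% of their way on the mean; its class, 162 steps computed alike, has a median of 38%, with eight of ten from 34% to 41%: this step lies at the lower edge of that span, within a point of its end. Halved at the median of their reaction energies, -29.8 kcal/mol, these steps show a median of 36% at the saddle points of the more downhill half and of 40% in the other half: in this class the bonds have come less far at the saddle points of the more downhill steps; this step is of the more downhill half. Its class beside two others computed alike, in the order of their median reaction energies; each gives that median and the median of how far the bonds have come at the saddle points: 222 steps of the kind a diimide reduction of an alkene: -71.4 kcal/mol, 21%; this step's own class, 162 steps: -29.8 kcal/mol, 38%; 152 steps of the kind a [1,5]-sigmatropic shift of a silyl group around a cyclopentadiene ring: +1.4 kcal/mol, 51%. A next step of this step's class has 4 points to allow for around the class's median: eight of ten or more of its steps keep within that; less far the more downhill that next step is. On the same geometries the more reliable ωB97M-V/def2-TZVP gives this step a barrier of 14.8 kcal/mol and a reaction energy of -29.0 kcal/mol. At ωB97M-V/def2-TZVP the median reaction energy for this step's class would be about -24 kcal/mol in place of -29.8 kcal/mol.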